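The bonds to make and break come straight out of this drawing: `C/[N+:8]([CH2-:1])=[CH:3]/C.COC[CH:5]=[CH2:7]>>COC[C@@H:5]1[CH2:1][N:8](C)[C@@H:3](C)[CH2:7]1`. I read the labels and commit to a list. C3-C7 forms. C1-C5 forms. C3-N8 drops to a single bond. C7-C5 drops to a single bond.

As drawn, from left to right, this step is a 1,3-dipolar cycloaddition of an azomethine ylide to an alkene.

Now the partners, one at a time. The ylide is `C/[N+:8]([CH2-:1])=[CH:3]/C`. N8 carries a methyl group. C3 carries a methyl group and one hydrogen. C3 is joined to N8 by the drawn double bond. C1 is a methylene end, joined to N8 by a single bond. The alkene is `COC[CH:5]=[CH2:7]`. C5 and C7 share the drawn double bond. C5 bears the methoxymethyl group. C7 is the methylene end.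

So I pair the ends: C1 goes to C5, and C3 goes to C7. The product is `COC[C@@H:5]1[CH2:1][N:8](C)[C@@H:3](C)[CH2:7]1`. I walk its ring: N8, C1, C5, C7, C3, and back to N8. That makes a ring of five atoms. The methoxymethyl group stays on C5. C3 and N8 each keep their methyl group. In the calculation the transition state is endo, with the methoxymethyl group as the reference group.

I fix my terms next. By bond order is meant the Wiberg bond order in the IAO basis, by charge the IAO charge. The level is B3LYP-D3(BJ)/def2-SVP in the gas phase, the energies are given in electronic energy and a barrier is counted from the complex of the two partners, unless something else is named. Along the path the bonds change in one stage.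

I follow the path from the reactant end. I watch C3 and C7, then C1 and C5: the point at 25% of the stretch of the path in which the bonds change has an electronic energy at B3LYP-D3(BJ)/def2-SVP in the gas phase of 2.8 kcal/mol above the complex of the two partners, with 2.55 Å for C3-C7 (bond order 0.18), 2.62 Å for C1-C5 (0.18).

Where does the transition state lie? The transition state is reached at 33% of the stretch of the path in which the bonds change.

How high does the path stand there? The calculation gives a barrier that comes to 3.1 kcal/mol above the complex of the two partners, in electronic energy at B3LYP-D3(BJ)/def2-SVP in the gas phase. Beside it stands a barrier that comes to 4.9 kcal/mol above the complex of the two partners, in electronic energy at ωB97M-V/def2-TZVP//B3LYP-D3(BJ)/def2-SVP in the gas phase.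

How far have C3-C7 and C1-C5 come there? The two forming bonds have made 23% of their change in bond order at the transition state, on average: by that measure (under 40% early, over 60% late) it is early; where it lies on the way, in per cent of the stretch, is another measure.

I go on along the path and look at C3 and C7, then C1 and C5, once more: the point at 99% of the stretch of the path in which the bonds change has an electronic energy at B3LYP-D3(BJ)/def2-SVP in the gas phase of 48.1 kcal/mol below the complex of the two partners, with 1.62 Å for C3-C7 (bond order 0.95), 1.68 Å for C1-C5 (0.93).

From the point at 99% of that stretch the energy has 12.4 kcal/mol yet to fall to the minimum at the product end of the path. The step as a whole has a -60.5 kcal/mol reaction energy between the minima at the two ends of the path, in electronic energy at B3LYP-D3(BJ)/def2-SVP in the gas phase.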